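Study note, drawing first: a methylsulfinyl group and a cyclopropyl group share one ring carbon, and a ring methylene stands next to that carbon: `C[S@:1](=[O:5])[C@@:9]1(C2CC2)CCCC[CH2:3]1>>C[S:1][OH:5].C1CC[CH:3]=[C:9](C2CC2)C1`. The step drawn here, read from left to right, is a sulfoxide syn elimination.

On the left is a single molecule, a cyclohexane bearing both groups on the same carbon. That carbon is C9, and it carries no hydrogen. Its sulfur, S1, bears the methyl group and the oxygen O5, and S1 is drawn with a defined stereochemistry. The neighbouring methylene is C3, and H3 is one of its two hydrogens. On the right are two molecules: the small one is methanesulfenic acid, the large one a cyclohexene with the cyclopropyl group on C9. New on the product side is H3-O5, the bond that makes the hydroxyl group of the acid. Gone are H3-C3, which leaves C3 with one hydrogen, and C9-S1, which separates the sulfur fragment from the ring. C3-C9 rises to a double bond. Sulfur and oxygen are drawn with a double bond on the left and a single bond in the acid. H3 and O5 stand in one molecule on the left with no bond between them, and H3 ends up on O5 in the small product.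

Everything here is at B3LYP-D3(BJ)/def2-SVP in the gas phase, the geometries and harmonic frequencies too; the class is one in which one molecule becomes two; the two reaction energies told here are taken between the separate, relaxed molecules of the two sides, as the product side's energy less the reactant side's. The electronic reaction energy of this step, 10.1 kcal/mol, becomes 7.1 kcal/mol with zero-point energy: the correction amounts to -3.0 kcal/mol. Zero-point energy is what vibrations hold even at absolute zero; where one molecule splits, some of its vibrations turn into translation and rotation of the two parts, which takes from the product side's zero-point energy. Over all 8,144 computed steps in which one molecule becomes two, whatever their class, none larger than 24 non-hydrogen atoms, the corrections have their median at -3.8 kcal/mol; -5.0 kcal/mol to -2.4 kcal/mol holds four in five; a step of an unknown class can go by this: take 3.8 kcal/mol off its electronic reaction energy, give or take 1.4 kcal/mol. -2.9 kcal/mol is the median correction of 93 counted steps of this one class; four in five of them lie from -3.2 kcal/mol to -2.5 kcal/mol; the step told here stands inside that range. Knowing the class sharpens the estimate: take 2.9 kcal/mol off the electronic reaction energy of a further step to reach the one with zero-point energy, margin 0.4 kcal/mol, that range's farthest reach from its median; the two margins come from how far the corrections scatter; the error of the level itself is in neither. Worked on this step, the rule by the count of molecules gives 6.3 kcal/mol; computed: 7.1 kcal/mol; 0.8 kcal/mol apart, inside the count's margin of 1.4 kcal/mol. The class's rule yields 10.1 kcal/mol less 2.9 kcal/mol, that is 7.2 kcal/mol, and leaves 0.1 kcal/mol to the computed 7.1 kcal/mol: inside the class's margin of 0.4 kcal/mol; the nearer estimate is the class's.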